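`C[Si](C)(C)Cc1cnc[c:7]([N:4]=[N+:2]=[N-:3])[n:8]1`

On C7 of the six-membered ring sits an azide chain, joined through N4 and ending in N3. Next to C7 stands the ring nitrogen N8, and the other neighbour of N8 carries the trimethylsilylmethyl group: `C[Si](C)(C)Cc1cnc[c:7]([N:4]=[N+:2]=[N-:3])[n:8]1>>C[Si](C)(C)Cc1cnc[c:7]2[n:4][n:2][n:3][n:8]12`. The one bond drawn as new is N8-N3. It closes a five-membered ring of C7, N4, N2, N3 and N8, fused to the six-membered ring.

As drawn, from left to right, this step is an azide-tetrazole ring closure.

How high should the climb be, and where should the step end? The forecaster reasoned that N8 would offer a less available lone pair in an electron-poor ring. The forecaster judged that the trimethylsilylmethyl group would donate slightly toward N8 and ease the attack. It expected the closure to cost some distortion of the azide chain. It expected a further charge for turning the chain toward N8 and for the electron-poor ring. The product should lie below the azide with that group present.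

How high is the saddle point, then? Unless something else is named, an energy here is an electronic energy at ωB97M-V/def2-TZVP on geometries from B3LYP-D3(BJ)/def2-SVP in the gas phase and a barrier is counted from the reactant at its lowest located minimum. The calculation finds a barrier of 19.8 kcal/mol at ωB97M-V/def2-TZVP//B3LYP-D3(BJ)/def2-SVP in the gas phase, in electronic energy, above the reactant at its lowest located minimum. The blind forecast of 23.0 kcal/mol for the barrier in electronic energy above the reactant at its lowest located minimum at ωB97M-V/def2-TZVP//B3LYP-D3(BJ)/def2-SVP in the gas phase turned out 3.2 kcal/mol too high.

From where else can the climb be counted? The minimum at the reactant end of the path serves as a starting point of its own, with a barrier of 19.8 kcal/mol at ωB97M-V/def2-TZVP//B3LYP-D3(BJ)/def2-SVP in the gas phase, in electronic energy, above the minimum at the reactant end of the path.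

What do other levels give on these structures? The barrier in electronic energy above the reactant at its lowest located minimum in the gas phase, always with the saddle point and the minima on both sides as optimised at B3LYP-D3(BJ)/def2-SVP, comes to 20.1 kcal/mol at B3LYP-D3(BJ)/def2-SVP, 19.2 kcal/mol at PBE0-D3(BJ)/def2-TZVP, 20.3 kcal/mol at ωB97X-D/6-311+G(d,p) and 19.8 kcal/mol at ωB97M-V/def2-TZVP. Going from B3LYP-D3(BJ)/def2-SVP to PBE0-D3(BJ)/def2-TZVP//B3LYP-D3(BJ)/def2-SVP, in electronic energy in the gas phase, moves the barrier, counted from the reactant at its lowest located minimum, by 0.9 kcal/mol: the two values count as about the same. Going from B3LYP-D3(BJ)/def2-SVP to ωB97X-D/6-311+G(d,p)//B3LYP-D3(BJ)/def2-SVP, in electronic energy in the gas phase, moves the barrier, counted from the reactant at its lowest located minimum, by 0.2 kcal/mol: the two values count as about the same.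

Where does the step lead? The path shows a 0.3 kcal/mol reaction energy at B3LYP-D3(BJ)/def2-SVP in the gas phase, in electronic energy, between the minima at the two ends of the path. It also has a -5.1 kcal/mol reaction energy at ωB97M-V/def2-TZVP//B3LYP-D3(BJ)/def2-SVP in the gas phase, in electronic energy, between the minima at the two ends of the path. The calculation adds a -5.2 kcal/mol reaction energy at ωB97M-V/def2-TZVP//B3LYP-D3(BJ)/def2-SVP in the gas phase, in electronic energy, between the reactant and the product, each at its lowest located minimum. The blind forecast of -3.0 kcal/mol for the reaction energy in electronic energy between the reactant and the product, each at its lowest located minimum at ωB97M-V/def2-TZVP//B3LYP-D3(BJ)/def2-SVP in the gas phase turned out 2.2 kcal/mol too high.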